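The question is how high the barrier of the step below stands, and how its value changes with the kind of energy, the level of theory and the medium.

In `[CH:7]#[N+:5][CH2-:8].C[C:3]#[C:2]c1ccc(F)cc1>>C[C:3]1=[C:2](c2ccc(F)cc2)[CH:7]=[N:5][CH2:8]1`, C2 carries the fluorophenyl group and C3 carries a methyl group, and these two carbons share the triple bond on the left. C7 bears one hydrogen and C8 is a methylene end, and both are bound to N5. N5 carries the formal positive charge and C8 the formal negative one. Bonds C7-C2 and C8-C3 form. The product `CC1=C(c2ccc(F)cc2)C=NC1` holds a five-membered ring.

The step drawn here, read from left to right, is a 1,3-dipolar cycloaddition of a nitrile ylide to an alkyne.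

The forecaster pictured a very reactive dipole with high-lying filled orbitals. It reasoned that the fluorophenyl group should lower the barrier through conjugation. The methyl group was thought to neither help nor greatly hinder. The forecaster concluded that an internal alkyne without a strong acceptor should still demand a barrier clear of zero. For the overall energy, it reasoned that two pi bonds would be traded for two sigma bonds. It expected relief of the zwitterionic character of the ylide to add to that gain. The forecaster expected a strongly downhill step.

For the numbers, here the level is ωB97M-V/def2-TZVP//B3LYP-D3(BJ)/def2-SVP in the gas phase, energies are told in electronic energy and a barrier is measured from the separated molecules, save where something else is named. The step has a barrier of 12.2 kcal/mol at ωB97M-V/def2-TZVP//B3LYP-D3(BJ)/def2-SVP in the gas phase, in electronic energy, above the separated molecules. The blind forecast of 9.0 kcal/mol for the barrier in electronic energy above the separated molecules at ωB97M-V/def2-TZVP//B3LYP-D3(BJ)/def2-SVP in the gas phase proved 3.2 kcal/mol too low.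

Now the kind of energy. With zero-point energy the step shows a barrier of 13.3 kcal/mol at ωB97M-V/def2-TZVP//B3LYP-D3(BJ)/def2-SVP in the gas phase, in electronic energy with zero-point energy, above the separated molecules. Enthalpy brings a barrier of 12.7 kcal/mol at ωB97M-V/def2-TZVP//B3LYP-D3(BJ)/def2-SVP in the gas phase, in enthalpy, above the separated molecules. The harmonic free energy brings a barrier of 25.6 kcal/mol at ωB97M-V/def2-TZVP//B3LYP-D3(BJ)/def2-SVP in the gas phase, in free energy (harmonic, 1 atm), above the separated molecules. Grimme's treatment of the low modes gives a barrier of 25.6 kcal/mol at ωB97M-V/def2-TZVP//B3LYP-D3(BJ)/def2-SVP in the gas phase, in free energy (low modes after Grimme, 1 atm), above the separated molecules.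

For dissolved molecules, the standard state of a free energy is a fixed reference concentration on the molar scale, which takes the place of a reference pressure of gas. On that footing the harmonic treatment comes to a barrier of 23.7 kcal/mol at ωB97M-V/def2-TZVP//B3LYP-D3(BJ)/def2-SVP in the gas phase, in free energy (harmonic, 1 M), above the separated molecules. The low-mode treatment comes to a barrier of 23.7 kcal/mol at ωB97M-V/def2-TZVP//B3LYP-D3(BJ)/def2-SVP in the gas phase, in free energy (low modes after Grimme, 1 M), above the separated molecules.

The geometries stay and the method changes next. Turning to the level of theory, on the geometries optimised at B3LYP-D3(BJ)/def2-SVP, the saddle point's and those of the minima on both sides, the barrier in electronic energy above the separated molecules in the gas phase comes to 10.0 kcal/mol at B3LYP-D3(BJ)/def2-SVP, 11.4 kcal/mol at M06-2X/6-311+G(d,p), 9.1 kcal/mol at PBE0-D3(BJ)/def2-SVP, 13.9 kcal/mol at ωB97X-D/def2-TZVP and 12.2 kcal/mol at ωB97M-V/def2-TZVP. Each can be set against the level of the geometry itself. Going from B3LYP-D3(BJ)/def2-SVP to M06-2X/6-311+G(d,p)//B3LYP-D3(BJ)/def2-SVP, in electronic energy in the gas phase, raises the barrier, counted from the separated molecules, by 1.4 kcal/mol. Going from B3LYP-D3(BJ)/def2-SVP to ωB97X-D/def2-TZVP//B3LYP-D3(BJ)/def2-SVP, in electronic energy in the gas phase, raises the barrier, counted from the separated molecules, by 3.9 kcal/mol. For the third comparison, going from B3LYP-D3(BJ)/def2-SVP to PBE0-D3(BJ)/def2-SVP//B3LYP-D3(BJ)/def2-SVP, in electronic energy in the gas phase, moves the barrier, counted from the separated molecules, by 0.9 kcal/mol: the two values count as about the same.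

Solvent enters last. The barrier, counted from the separated molecules, rises by 1.2 kcal/mol on the way from the gas phase into the SMD (solvation model based on density) continuum model of toluene, at B3LYP-D3(BJ)/def2-SVP, in electronic energy. The barrier, counted from the separated molecules, rises by 1.7 kcal/mol on the way from the gas phase into the SMD (solvation model based on density) continuum model of acetonitrile, at B3LYP-D3(BJ)/def2-SVP, in electronic energy. The barrier, counted from the separated molecules, rises by 1.9 kcal/mol on the way from the gas phase into a conductor-like polarizable continuum model of acetonitrile, at B3LYP-D3(BJ)/def2-SVP, in electronic energy.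

What remains is where the step leads. The path ends with a reaction energy of -89.1 kcal/mol at ωB97M-V/def2-TZVP//B3LYP-D3(BJ)/def2-SVP in the gas phase, in electronic energy, between the minima at the two ends of the path. The geometry's own level gives a reaction energy of -83.8 kcal/mol at B3LYP-D3(BJ)/def2-SVP in the gas phase, in electronic energy, between the minima at the two ends of the path. The separated molecules show a reaction energy of -93.0 kcal/mol at ωB97M-V/def2-TZVP//B3LYP-D3(BJ)/def2-SVP in the gas phase, in electronic energy, between the separate, relaxed molecules of the two sides. The blind forecast of -68.0 kcal/mol for the reaction energy in electronic energy between the separate, relaxed molecules of the two sides at ωB97M-V/def2-TZVP//B3LYP-D3(BJ)/def2-SVP in the gas phase proved 25.0 kcal/mol too high.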